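Which bonds have to be made and which have to be broken, and between which labelled atoms, in `Fc1ccc([C:9]#[N+:7][O-:5])cc1.C[C:3]#[C:2]CO>>C[c:3]1[o:5][n:7][c:9](-c2ccc(F)cc2)[c:2]1CO`? The step drawn here, read from left to right, is a 1,3-dipolar cycloaddition of a nitrile oxide to an alkyne. C9-C2 forms and O5-C3 forms: these are the two new bonds, and each joins an atom of one reactant to an atom of the other. No bond breaks as drawn: every pair of atoms bonded in the reactants is still bonded in the product. C9-N7 and C2-C3 are each drawn as triple bonds in the reactants and stand as ring bonds in the product, and N7 and O5 remain neighbours.

One reactant is `[O-:5][N+:7]#[C:9]c1ccc(F)cc1`. Its C9 carries a benzene ring with a fluorine para to C9, and it is triply bonded to N7. N7 bears the formal positive charge and is singly bonded to O5, which bears the formal negative charge. The other reactant is `C[C:3]#[C:2]CO`, a chain of four carbons with its triple bond between the two inner ones. C3 carries a methyl group, C2 carries a hydroxymethyl group, and neither alkyne carbon bears a hydrogen. Two pairings of the ends are possible, and the step as drawn joins C9 to the carbon with the hydroxymethyl group and O5 to the carbon with the methyl group. The reacting atoms are O5, N7, C9, C2 and C3, and at the saddle point they form a ring of five atoms.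

The product, `C[c:3]1[o:5][n:7][c:9](-c2ccc(F)cc2)[c:2]1CO`, is neutral, with no formal charges, and has a new five-membered ring. In it C3 bears the methyl group and O5, C2 bears the hydroxymethyl group and C9, and C9 bears the fluorophenyl ring and N7.

Counted from the separated molecules; in this class two molecules meet at the saddle point; all at B3LYP-D3(BJ)/def2-SVP in the gas phase, the geometries and harmonic frequencies too. The energy that vibrations keep at absolute zero, the zero-point energy, differs between starting point and saddle point: that difference is added. 11.1 kcal/mol in electronic energy, 11.7 kcal/mol with zero-point energy: a correction of +0.6 kcal/mol. In the 118 reactions counted for this class the median correction is +0.6 kcal/mol, four in five from +0.3 kcal/mol to +1.0 kcal/mol. For a further reaction of the class: its electronic barrier plus 0.6 kcal/mol, margin 0.4 kcal/mol: enough in at least four of five counted reactions. 11.1 kcal/mol plus 0.6 kcal/mol makes 11.7 kcal/mol; computed: 11.7 kcal/mol; the gap, 0.0 kcal/mol, lies inside the margin.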